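Five atoms make up the ring in which the bonds change in `C/[N+:6]([O-:9])=[CH:3]/c1cccc(C#N)c1.FC(F)C[C:4]#[CH:1]>>C[N:6]1[O:9][C:4](CC(F)F)=[CH:1][C@@H:3]1c1cccc(C#N)c1`: C3, N6 and O9 on one molecule, C1 and C4 on the other. The step drawn here, read from left to right, is a 1,3-dipolar cycloaddition of a nitrone to an alkyne.

The nitrone `C/[N+:6]([O-:9])=[CH:3]/c1cccc(C#N)c1` supplies the chain of three atoms. C3 carries a hydrogen and a benzene ring with a cyano group at the meta position, and it stands double-bonded to N6. N6 carries a methyl group and a formal positive charge, and O9 carries a formal negative charge. The alkyne `FC(F)C[C:4]#[CH:1]` supplies the other two atoms. C1 is the terminal carbon with its hydrogen, and C4 carries a methylene group bonded to a carbon with two fluorine atoms.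

Reading across the arrow, two bonds form, C3-C1 and O9-C4, so the terminal carbon C1 ends up joined to C3 and the substituted carbon C4 to oxygen. C3-N6 drops to a single bond. C1-C4, a triple bond as drawn, is the double bond of the new ring, which runs N6, O9, C4, C1, C3. The formal charges of the nitrone are gone from the drawn product. What the drawings leave open is the energy along the way and the position of the saddle point on it.

Unless something else is named, an energy here is an electronic energy at B3LYP-D3(BJ)/def2-SVP in the gas phase and a barrier is counted from the complex of the two partners. The bond orders are of Wiberg's kind, in the IAO basis and the charges are IAO charges.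

The pairs of atoms to watch are C3 with C1 and O9 with C4. 4% into the stretch of the path in which the bonds change, the electronic energy at B3LYP-D3(BJ)/def2-SVP in the gas phase stands at 8.8 kcal/mol above the complex of the two partners; C3-C1 is 2.58 Å long (bond order 0.06), O9-C4 is 2.49 Å long (0.06).

Where does the transition state lie? The transition state comes at 40% of the stretch of the path in which the bonds change.

How far have the two forming bonds come at that point? At the transition state the two forming bonds stand, on average, at 33% of their change in bond order; under 40% counts as early and over 60% as late, so it is early; the per cent of the stretch measures something else, the place on the way.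

How high is the climb to it? The calculation gives an 18.1 kcal/mol barrier at B3LYP-D3(BJ)/def2-SVP in the gas phase, in electronic energy, above the complex of the two partners. Beside it stands a 19.9 kcal/mol barrier at ωB97M-V/def2-TZVP//B3LYP-D3(BJ)/def2-SVP in the gas phase, in electronic energy, above the complex of the two partners. The path runs in one stage.

Beyond the saddle point, the same two pairs, C3 with C1 and O9 with C4, are the ones to read. 98% into the stretch of the path in which the bonds change, the electronic energy at B3LYP-D3(BJ)/def2-SVP in the gas phase stands at 26.6 kcal/mol below the complex of the two partners; C3-C1 is 1.56 Å long (bond order 0.95), O9-C4 is 1.46 Å long (0.95).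

At 98% of that stretch the path is not yet at its end: the energy there lies 9.0 kcal/mol above the minimum at the product end of the path. The step carries a -35.6 kcal/mol reaction energy at B3LYP-D3(BJ)/def2-SVP in the gas phase, in electronic energy, between the minima at the two ends of the path.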